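In `O=[C:8]([N:9]=[N+:5]=[N-:4])[CH2:1]CC(F)F>>[N:4]#[N:5].O=[C:8]=[N:9][CH2:1]CC(F)F`, the carbonyl carbon C8 carries three groups: the oxygen, the azide group bonded through N9, and the methylene carbon C1. Beyond C1 stands a second methylene, and the chain ends in a carbon with two fluorine atoms. Within the azide group, N9 is bonded to N5, which bears the formal plus charge, and N4 at the end bears the formal minus charge.

Setting the two sides against each other shows which bonds change. C1-N9 forms. C1-C8 breaks, and N9-N5 breaks. C8-N9 rises to a double bond, and N5-N4 rises to a triple bond. The methylene carbon C1 thus moves from C8 to N9, and a molecule of nitrogen leaves.

As drawn, from left to right, this step is a Curtius rearrangement.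

The step passes a saddle point, and its height can be quoted as several numbers. How high is it in bare electronic energy? How does the number move from one kind of energy to the next? From which starting point is it counted?

The height needs a convention. Energies are given in electronic energy at ωB97M-V/def2-TZVP//B3LYP-D3(BJ)/def2-SVP in the gas phase, unless something else is named, and a barrier is counted from the reactant at its lowest located minimum. In the calculation, the step has a barrier of 28.4 kcal/mol in electronic energy above the reactant at its lowest located minimum at ωB97M-V/def2-TZVP//B3LYP-D3(BJ)/def2-SVP in the gas phase.

What does the zero-point energy do? Going from electronic energy to electronic energy with zero-point energy at B3LYP-D3(BJ)/def2-SVP in the gas phase lowers the barrier, counted from the reactant at its lowest located minimum, by 2.9 kcal/mol. The climb comes out as a barrier of 25.5 kcal/mol in electronic energy with zero-point energy above the reactant at its lowest located minimum at ωB97M-V/def2-TZVP//B3LYP-D3(BJ)/def2-SVP in the gas phase.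

And the enthalpy? Going from electronic energy to enthalpy at B3LYP-D3(BJ)/def2-SVP in the gas phase lowers the barrier, counted from the reactant at its lowest located minimum, by 2.4 kcal/mol. The step now has a barrier of 26.0 kcal/mol in enthalpy above the reactant at its lowest located minimum at ωB97M-V/def2-TZVP//B3LYP-D3(BJ)/def2-SVP in the gas phase.

The free energy of activation is the difference in Gibbs energy between the transition state and the reactant at a given temperature and standard state. Going from electronic energy to free energy (harmonic, 1 atm) at B3LYP-D3(BJ)/def2-SVP in the gas phase lowers the barrier, counted from the reactant at its lowest located minimum, by 3.6 kcal/mol. The calculation arrives at a barrier of 24.8 kcal/mol in free energy (harmonic, 1 atm) above the reactant at its lowest located minimum at ωB97M-V/def2-TZVP//B3LYP-D3(BJ)/def2-SVP in the gas phase.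

What happens when the low modes are treated differently? The step then carries a barrier of 24.9 kcal/mol in free energy (low modes after Grimme, 1 atm) above the reactant at its lowest located minimum at ωB97M-V/def2-TZVP//B3LYP-D3(BJ)/def2-SVP in the gas phase.

The remaining choice is the standard state, and it applies to each treatment of the low modes. The step has a barrier of 24.8 kcal/mol in free energy (harmonic, 1 M) above the reactant at its lowest located minimum at ωB97M-V/def2-TZVP//B3LYP-D3(BJ)/def2-SVP in the gas phase. Beside it stands a barrier of 24.9 kcal/mol in free energy (low modes after Grimme, 1 M) above the reactant at its lowest located minimum at ωB97M-V/def2-TZVP//B3LYP-D3(BJ)/def2-SVP in the gas phase.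

From where is the count made? One molecule enters the step. The path does have a starting point of its own, a minimum at its reactant end. Counted from there, the same saddle point stands at a barrier of 28.1 kcal/mol in electronic energy above the minimum at the reactant end of the path at ωB97M-V/def2-TZVP//B3LYP-D3(BJ)/def2-SVP in the gas phase.

Where does the step lead? The products are `N#N` and `O=C=NCCC(F)F`.

The step shows a reaction energy in electronic energy between the minima at the two ends of the path at ωB97M-V/def2-TZVP//B3LYP-D3(BJ)/def2-SVP in the gas phase that comes to -52.4 kcal/mol.

The path has a reaction energy in electronic energy between the minima at the two ends of the path at B3LYP-D3(BJ)/def2-SVP in the gas phase that comes to -44.7 kcal/mol.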